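Student: How much does the barrier of this step depend on the level of theory?

Tutor: Let us begin with the structures, and take them slowly. In `C[NH:7][CH:3]=[O:2]`, C3 carries a double bond to O2, one hydrogen, and N7, and N7 carries a methyl group and a hydrogen. In `[H]/N=[CH:6]/[O:8][NH2:5]`, C6 carries one hydrogen, a double bond to a nitrogen with its own hydrogen, and a single bond to O8. O8 is bonded to N5, and N5 carries H5 and a second hydrogen.

Now compare the two sides of the reaction. The products are `[H]/N=[CH:6]/[CH:3]([OH:2])[NH:7]C` and `[NH:5]=[O:8]`. Reading them against the reactants, C3-C6 forms and O2-H5 forms. C6-O8 breaks and N5-H5 breaks. C3-O2 drops to a single bond, and N5-O8 rises to a double bond. At the saddle point, six of the seven named atoms form a ring: C3, C6, O8, N5, H5 and O2. N7 lies outside it.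

The saddle point and the minima on both sides were optimised at B3LYP-D3(BJ)/def2-SVP in the gas phase. Every other level here is a single point on those geometries. A barrier in a paper is always a barrier at some level, and that brings us to your question. How far does the number differ from one level to another? Which way does each shift go? And what happens to the reaction energy?

Energies are given in electronic energy at B3LYP-D3(BJ)/def2-SVP in the gas phase, unless something else is named, and a barrier is counted from the separated molecules. Take the shifts one at a time, beginning with the level that keeps the basis set. In the calculation, going from B3LYP-D3(BJ)/def2-SVP to B3LYP/def2-SVP//B3LYP-D3(BJ)/def2-SVP, in electronic energy in the gas phase, raises the barrier, counted from the separated molecules, by 5.9 kcal/mol. With functional and basis set both changed, going from B3LYP-D3(BJ)/def2-SVP to M06-2X/def2-TZVP//B3LYP-D3(BJ)/def2-SVP, in electronic energy in the gas phase, raises the barrier, counted from the separated molecules, by 13.6 kcal/mol. For the remaining level, going from B3LYP-D3(BJ)/def2-SVP to ωB97M-V/def2-TZVP//B3LYP-D3(BJ)/def2-SVP, in electronic energy in the gas phase, raises the barrier, counted from the separated molecules, by 14.0 kcal/mol.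

Now for the barriers themselves, in the same order of levels. In the calculation, keeping the structures of the saddle point and of the minima on both sides as B3LYP-D3(BJ)/def2-SVP gave them, the barrier in electronic energy above the separated molecules in the gas phase is 75.4 kcal/mol at B3LYP-D3(BJ)/def2-SVP, 81.2 kcal/mol at B3LYP/def2-SVP, 88.9 kcal/mol at M06-2X/def2-TZVP and 89.4 kcal/mol at ωB97M-V/def2-TZVP.

The reaction energy is a separate quantity, so give it a paragraph of its own and keep the same order of levels. For this step, the geometry's own level gives a reaction energy of 41.9 kcal/mol in electronic energy between the separate, relaxed molecules of the two sides at B3LYP-D3(BJ)/def2-SVP in the gas phase. Next comes a reaction energy of 43.3 kcal/mol in electronic energy between the separate, relaxed molecules of the two sides at B3LYP/def2-SVP//B3LYP-D3(BJ)/def2-SVP in the gas phase. After that stands a reaction energy of 40.0 kcal/mol in electronic energy between the separate, relaxed molecules of the two sides at M06-2X/def2-TZVP//B3LYP-D3(BJ)/def2-SVP in the gas phase. The remaining level gives a reaction energy of 38.3 kcal/mol in electronic energy between the separate, relaxed molecules of the two sides at ωB97M-V/def2-TZVP//B3LYP-D3(BJ)/def2-SVP in the gas phase.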